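Look at the groups on the reacting atoms in the drawing: `COC(=O)C[C@H:6]1O[CH2:3][CH:7]=[CH:2]1>>COC(=O)C[c:6]1o[cH:3][cH:7][cH:2]1.[H][H]`. The step drawn here, read from left to right, is a loss of dihydrogen from a five-membered ring (a 1,4-elimination across the ring). The reactant is a dihydrofuran: a five-membered ring of one oxygen and four carbons, with the ring oxygen linking C6 and C3. C6 bears H6 and a methylene group that carries the methyl ester, and it is bonded to C2. C3 is a ring methylene, with H3 and a second hydrogen on it, and it is bonded to C7. The ring double bond runs between C2 and C7, each with one hydrogen. C6-H6 breaks, C3-H3 breaks, and H6 and H3 are joined by the new bond H6-H3, which leaves as dihydrogen. C2-C7 drops to a single bond; C6-C2 rises to a double bond and C7-C3 rises to a double bond. New on the right is the furan ring, where C6 bears the ester side chain and no hydrogen and C3 bears one hydrogen. Counted from the reactant at its lowest located minimum: electronic energies, gas phase, geometries from B3LYP-D3(BJ)/def2-SVP throughout. -1.8 kcal/mol: by so much this step's barrier moves from M06-2X/def2-TZVP, 56.8 kcal/mol, to ωB97M-V/def2-TZVP, 55.0 kcal/mol. In its class 266 steps are computed alike, median move -1.1 kcal/mol; eight of ten moves range from -1.7 kcal/mol to -0.9 kcal/mol: this step lies under the lower end of that span. Take what M06-2X/def2-TZVP gives for the barrier of a next step computed alike, add the class's median, and the result estimates the ωB97M-V/def2-TZVP barrier within an allowance of 0.6 kcal/mol: eight of ten or more of the counted steps lay inside. The bare distance between this step's two barriers is 1.8 kcal/mol; the sum comes to 55.7 kcal/mol with the median, 0.7 kcal/mol away: outside the allowance. This step belongs to the 266 steps counted.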